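`C/[CH:5]=[CH:2]\[C:8](C)(C)[CH:3]=O`

Student: If a paper quotes a barrier for this formyl shift, how far does that number depend on the level it was taken at?

Tutor: Begin with the ring in which the bonds change. At the saddle point the reacting atoms C3, C5, C2 and C8 form a ring of four atoms. Now read the structures. The reactant `C/[CH:5]=[CH:2]\[C:8](C)(C)[CH:3]=O` carries the aldehyde carbon C3 on the quaternary carbon C8, which also bears two methyl groups. C8 is joined to C2, and C2 is doubly bonded to C5, the carbon with the methyl group at the end of the chain. In the product `C[CH:5]([CH:3]=O)[CH:2]=[C:8](C)C` the aldehyde group stands on C5. So C3-C5 forms and C8-C3 breaks. Along with that, C8-C2 rises to a double bond, and C2-C5 drops to a single bond. The aldehyde group has moved from one end of a three-carbon unit to the other, and the double bond has moved the opposite way.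

What is open now? How high is the barrier for such a step, and what does each level make of it?

A word on how the energies are meant: what follows is electronic energy at B3LYP-D3(BJ)/def2-SVP in the gas phase wherever nothing else is named, with each barrier counted from the minimum at the reactant end of the path. The saddle point and the minima on both sides were optimised there, and every other level is a single point on those structures.

For the geometry's own level the calculation finds a barrier in electronic energy above the minimum at the reactant end of the path at B3LYP-D3(BJ)/def2-SVP in the gas phase that comes to 56.6 kcal/mol. Between the two ends of the path it has a reaction energy of -2.5 kcal/mol in electronic energy between the minima at the two ends of the path at B3LYP-D3(BJ)/def2-SVP in the gas phase.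

Take next the level whose name differs by the dispersion term alone. It yields a barrier in electronic energy above the minimum at the reactant end of the path at B3LYP/def2-SVP//B3LYP-D3(BJ)/def2-SVP in the gas phase that comes to 56.7 kcal/mol. Against the starting level, going from B3LYP-D3(BJ)/def2-SVP to B3LYP/def2-SVP//B3LYP-D3(BJ)/def2-SVP, in electronic energy in the gas phase, moves the barrier, counted from the minimum at the reactant end of the path, by 0.1 kcal/mol, which counts as about the same. The ends of the path are separated here by a reaction energy of -3.4 kcal/mol in electronic energy between the minima at the two ends of the path at B3LYP/def2-SVP//B3LYP-D3(BJ)/def2-SVP in the gas phase.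

Then come the two levels with the other basis set. One of them returns a barrier in electronic energy above the minimum at the reactant end of the path at M06-2X/def2-TZVP//B3LYP-D3(BJ)/def2-SVP in the gas phase that comes to 58.9 kcal/mol, along with a reaction energy of -1.8 kcal/mol in electronic energy between the minima at the two ends of the path at M06-2X/def2-TZVP//B3LYP-D3(BJ)/def2-SVP in the gas phase. As for the shift, going from B3LYP-D3(BJ)/def2-SVP to M06-2X/def2-TZVP//B3LYP-D3(BJ)/def2-SVP, in electronic energy in the gas phase, raises the barrier, counted from the minimum at the reactant end of the path, by 2.3 kcal/mol.

The remaining level has a barrier in electronic energy above the minimum at the reactant end of the path at ωB97M-V/def2-TZVP//B3LYP-D3(BJ)/def2-SVP in the gas phase that comes to 61.1 kcal/mol, and beside it a reaction energy of -1.8 kcal/mol in electronic energy between the minima at the two ends of the path at ωB97M-V/def2-TZVP//B3LYP-D3(BJ)/def2-SVP in the gas phase. For this one, going from B3LYP-D3(BJ)/def2-SVP to ωB97M-V/def2-TZVP//B3LYP-D3(BJ)/def2-SVP, in electronic energy in the gas phase, raises the barrier, counted from the minimum at the reactant end of the path, by 4.5 kcal/mol.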